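Question: how high is the barrier for the step joining `CC=C=O` and `CCC=O`, and how far does that number differ from level to level?

In `C[CH:1]=[C:7]=O`, C1 carries a methyl group and a hydrogen and is double-bonded to C7, which also carries a terminal oxygen through a second double bond. In `CC[CH:2]=[O:5]`, C2 carries an ethyl group and a hydrogen and is double-bonded to O5. Two new bonds are needed: C1-C2 forms and C7-O5 forms. In the same step, C1-C7 drops to a single bond and C2-O5 drops to a single bond. The product `CC[C@H:2]1[O:5][C:7](=O)[C@H:1]1C` is a four-membered ring of C1, C2, O5 and C7, with the methyl group on C1, the ethyl group on C2 and a carbonyl oxygen on C7.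

The saddle point and the minima on both sides were optimised at B3LYP-D3(BJ)/def2-SVP, and every other level here is a single point on those geometries. What does each of those levels do to the barrier? How high is the barrier at each one? What is the energy of the whole step? What follows is electronic energy at B3LYP-D3(BJ)/def2-SVP in the gas phase wherever nothing else is named, with each barrier counted from the separated molecules.

Start with the level that keeps the basis set of the geometry: Going from B3LYP-D3(BJ)/def2-SVP to PBE0-D3(BJ)/def2-SVP//B3LYP-D3(BJ)/def2-SVP, in electronic energy in the gas phase, lowers the barrier, counted from the separated molecules, by 2.0 kcal/mol. The next two levels share a name and differ in basis set. For the one with the double-zeta set, going from B3LYP-D3(BJ)/def2-SVP to M06-2X/6-31G(d)//B3LYP-D3(BJ)/def2-SVP, in electronic energy in the gas phase, raises the barrier, counted from the separated molecules, by 1.5 kcal/mol. For its partner, going from B3LYP-D3(BJ)/def2-SVP to M06-2X/6-311+G(d,p)//B3LYP-D3(BJ)/def2-SVP, in electronic energy in the gas phase, raises the barrier, counted from the separated molecules, by 4.4 kcal/mol. The remaining single point differs in both name and basis set: going from B3LYP-D3(BJ)/def2-SVP to ωB97M-V/def2-TZVP//B3LYP-D3(BJ)/def2-SVP, in electronic energy in the gas phase, raises the barrier, counted from the separated molecules, by 3.4 kcal/mol.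

Now the barriers themselves, in the same order, opening with the geometry's own level. The starting value is a barrier of 20.3 kcal/mol in electronic energy above the separated molecules at B3LYP-D3(BJ)/def2-SVP in the gas phase. The calculation then gives a barrier of 18.3 kcal/mol in electronic energy above the separated molecules at PBE0-D3(BJ)/def2-SVP//B3LYP-D3(BJ)/def2-SVP in the gas phase. Next stands a barrier of 21.9 kcal/mol in electronic energy above the separated molecules at M06-2X/6-31G(d)//B3LYP-D3(BJ)/def2-SVP in the gas phase. Its partner comes to a barrier of 24.7 kcal/mol in electronic energy above the separated molecules at M06-2X/6-311+G(d,p)//B3LYP-D3(BJ)/def2-SVP in the gas phase. The list closes with a barrier of 23.8 kcal/mol in electronic energy above the separated molecules at ωB97M-V/def2-TZVP//B3LYP-D3(BJ)/def2-SVP in the gas phase.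

The whole step remains, from the two open molecules to the ring. The starting value here is a reaction energy of -32.7 kcal/mol in electronic energy between the separate, relaxed molecules of the two sides at B3LYP-D3(BJ)/def2-SVP in the gas phase. In the same order come a reaction energy of -40.6 kcal/mol in electronic energy between the separate, relaxed molecules of the two sides at PBE0-D3(BJ)/def2-SVP//B3LYP-D3(BJ)/def2-SVP in the gas phase and a reaction energy of -37.7 kcal/mol in electronic energy between the separate, relaxed molecules of the two sides at M06-2X/6-31G(d)//B3LYP-D3(BJ)/def2-SVP in the gas phase. The remaining two are a reaction energy of -32.4 kcal/mol in electronic energy between the separate, relaxed molecules of the two sides at M06-2X/6-311+G(d,p)//B3LYP-D3(BJ)/def2-SVP in the gas phase and a reaction energy of -33.6 kcal/mol in electronic energy between the separate, relaxed molecules of the two sides at ωB97M-V/def2-TZVP//B3LYP-D3(BJ)/def2-SVP in the gas phase.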